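Start with what you can read off the drawing, and look at the groups on the reacting atoms in this step: `F[C:3]([CH:2]=[C:7]=[O:10])=[O:8].C[C:4]#[CH:5]>>C[c:4]1[c:7](=[O:10])[cH:2][c:3](F)[o:8][cH:5]1`. C3 carries a fluorine and the oxygen O8, and its neighbour C2 joins it to C7, which carries the oxygen O10. On the alkyne, C4 carries the methyl group and C5 carries a hydrogen.

As drawn, from left to right, this step is a [4+2] cycloaddition of an alpha-oxoketene with an alkyne to a 4H-pyran-4-one. Two bonds form, C7-C4 and O8-C5. The drawn ring has six members, and you will find the fluorine still on C3, next to the ring oxygen O8.

What would you expect from these structures? The forecaster reasoned that C7 would be strongly electrophilic and that the fluorine would pull electron density out of the conjugated system. It reasoned that the methyl group would make C4 electron-rich (probably a mistake, as the methyl makes the terminal carbon C5 the electron-rich end), so on that premise the first contact should come between C7 and C4. The forecaster expected O8 to be a weak nucleophile toward C5, and that bond should trail behind. The forecaster pictured a single transition state with no intermediate and no second barrier. The closure at O8 should then finish past the barrier on the same slope. That transition state would sit roughly midway. The barrier should feel two things: a reactive ketene would lower it, and an alkyne would be a poorer partner than an alkene.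

Now turn to the calculation. In what follows, energies are given in electronic energy at B3LYP-D3(BJ)/def2-SVP in the gas phase, unless something else is named, and a barrier is counted from the complex of the two partners. Throughout, the bond orders are of Wiberg's kind, in the IAO basis.

Where does the transition state lie? The transition state lies at 35% of the stretch of the path in which the bonds change. Look at the distances C7-C4 and O8-C5 at that point: at 35% of the stretch of the path in which the bonds change the electronic energy at B3LYP-D3(BJ)/def2-SVP in the gas phase is 21.5 kcal/mol above the complex of the two partners, with O8-C5 at 2.24 Å (bond order 0.16), C7-C4 at 2.09 Å (0.35). On its place along the way, the blind forecast that the transition state would be central does not hold: judged by how far the bond changes have come at the transition state, 24% on average (under 40% early, over 60% late), the transition state is early; the per cent of the stretch says where it lies on the way, which is another measure.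

How high is the climb? In the calculation the climb comes out as a barrier in electronic energy above the complex of the two partners at ωB97M-V/def2-TZVP//B3LYP-D3(BJ)/def2-SVP in the gas phase that comes to 28.5 kcal/mol. Beside it stands a barrier in electronic energy above the complex of the two partners at B3LYP-D3(BJ)/def2-SVP in the gas phase that comes to 21.5 kcal/mol. The blind forecast of 22.0 kcal/mol for the barrier in electronic energy above the complex of the two partners at B3LYP-D3(BJ)/def2-SVP in the gas phase was 0.5 kcal/mol too high, which counts as a hit.

Do C7-C4 and O8-C5 change together or one after the other? The blind forecast that C7-C4 would change before O8-C5 along the path holds: along the path O8-C5 lags behind C7-C4. You can put figures on this: C7-C4 is half changed at 46% of the stretch of the path in which the bonds change. For the oxygen side, O8-C5 is half changed at 63% of that stretch.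

And how many stages are there? The blind forecast that the path would run in one stage holds: along the path the bonds change in one stage.

Now take O8-C5 and C7-C4 again: at 100% of the stretch of the path in which the bonds change the electronic energy at B3LYP-D3(BJ)/def2-SVP in the gas phase is 32.2 kcal/mol below the complex of the two partners, with O8-C5 at 1.50 Å (bond order 0.95), C7-C4 at 1.51 Å (1.00). The point at 100% of that stretch is not the path's end: its energy stands 12.4 kcal/mol above the minimum at the product end of the path. The calculation gives a reaction energy in electronic energy between the minima at the two ends of the path at B3LYP-D3(BJ)/def2-SVP in the gas phase that comes to -44.6 kcal/mol.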